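`CC/[C:3]([CH3:4])=[CH:1]/[CH:9]=[O:6]>>CC[C:3](=[CH2:4])/[CH:1]=[CH:9]\[OH:6]`

`FC(F)(F)c1cccc(/[C:3]([CH3:4])=[CH:1]/[CH:9]=[O:6])c1>>FC(F)(F)c1cccc([C:3](=[CH2:4])/[CH:1]=[CH:9]\[OH:6])c1`

As drawn, from left to right, either reaction is a [1,5] sigmatropic shift of hydrogen from a methyl group, cis to the carbonyl group, to the oxygen of an enone or enal, giving a dienol.

Both reactions share one reacting chain of atoms, O6, C9, C1, C3 and C4, with H4 on the methyl carbon C4. Each reactant is an enal: C9 is the aldehyde carbon, double-bonded to O6 and joined by a single bond to C1, and C1 is double-bonded to C3. In the ethyl member and the 3-(trifluoromethyl)phenyl member alike, H4-O6 forms and H4-C4 breaks. In the same step C4-C3 rises to a double bond and C1-C9 rises to a double bond, while C3-C1 drops to a single bond and C9-O6 drops to a single bond.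

The one group that is changed stands on C3. That atom is bonded to both C4 and C1, so the group sits on an atom of the reacting chain, directly beside the carbon that holds H4 in the reactant. In the ethyl member the group is an ethyl group, bonded to C3 through its methylene carbon. In the 3-(trifluoromethyl)phenyl member it is a benzene ring, bonded to C3 through one ring carbon and bearing a trifluoromethyl group meta to that bond. Each product is a dienol, with O6 and H4 forming the hydroxyl group on C9 and with C4 as the methylene end.

The zero of both barriers is the reactant at its lowest located minimum; gaps of 1.0 kcal/mol or less are left uncalled; all barriers here are electronic energies in the gas phase; the geometries come from B3LYP-D3(BJ)/def2-SVP for both levels.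

For the ethyl member the barrier at B3LYP-D3(BJ)/def2-SVP is 27.8 kcal/mol, for the 3-(trifluoromethyl)phenyl member it is 26.2 kcal/mol: the two lie 1.6 kcal/mol apart, and the 3-(trifluoromethyl)phenyl member has the lower barrier.

The ethyl member comes to a barrier of 28.5 kcal/mol at B3LYP-D3(BJ)/def2-TZVP, the 3-(trifluoromethyl)phenyl member to one of 26.9 kcal/mol; between the two lies a gap of 1.6 kcal/mol, the 3-(trifluoromethyl)phenyl member being the lower.

Between B3LYP-D3(BJ)/def2-SVP and B3LYP-D3(BJ)/def2-TZVP the two barriers move by +0.7 kcal/mol (the ethyl member) and +0.7 kcal/mol (the 3-(trifluoromethyl)phenyl member); the gap, the 3-(trifluoromethyl)phenyl member's barrier less the ethyl member's, stays at -1.6 kcal/mol: unchanged to the tenth.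

With 75 pairs of 67 reactions of this class counted, a gap moves by 0.2 kcal/mol in the median where a barrier moves by 1.0 kcal/mol (sizes alone), and by 0.4 kcal/mol or less in eight pairs of ten; the order that is called at B3LYP-D3(BJ)/def2-SVP, in 28 pairs, stands at B3LYP-D3(BJ)/def2-TZVP in 26, is turned round in none and is too close to call in 2; the count takes in this pair too.

If a further pair of this class is in question, the gap at B3LYP-D3(BJ)/def2-TZVP is usually found within 0.4 kcal/mol of the gap at B3LYP-D3(BJ)/def2-SVP; a single barrier is another matter: its median move, 1.0 kcal/mol, is at least twice the gap's, 0.2 kcal/mol; what is counted is what the change of level does to a pair's gap, not the error of either level.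

With 0.0 kcal/mol, the move of this pair's gap lies within the allowance of 0.4 kcal/mol; the pair's order holds: the 3-(trifluoromethyl)phenyl member has the lower barrier at B3LYP-D3(BJ)/def2-SVP and at B3LYP-D3(BJ)/def2-TZVP.

How often such an estimate holds was counted on some computed cases of the class; for further cases it may hold less often.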